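`[N-:9]=[N+:7]=[O:5].C[C:8]#[C:2]c1cc(F)cc(F)c1`

Study notes on this step. Bonds to make: O5-C2 and N9-C8. Bonds to break outright: none. Both new bonds are absent on the left of the drawing and present on the right: `[N-:9]=[N+:7]=[O:5].C[C:8]#[C:2]c1cc(F)cc(F)c1>>C[c:8]1[n:9][n:7][o:5][c:2]1-c1cc(F)cc(F)c1`.

The step drawn here, read from left to right, is a 1,3-dipolar cycloaddition of nitrous oxide to an alkyne.

Reading the left side first. `[N-:9]=[N+:7]=[O:5]` is a chain of three atoms, with O5 at one end, N7 in the middle and N9 at the other end; N7 carries the formal plus charge, N9 the formal minus, and both links are drawn double. `C[C:8]#[C:2]c1cc(F)cc(F)c1` has the triple bond C2-C8, with a phenyl ring bearing two fluorines on C2 and a methyl group on C8. The oxygen end of the chain is joined to the aryl-bearing carbon, the terminal nitrogen to the methyl-bearing carbon. That closes a five-membered ring in `C[c:8]1[n:9][n:7][o:5][c:2]1-c1cc(F)cc(F)c1`, running C8, N9, N7, O5, C2 and back to C8. N7 stays between O5 and N9, inside the ring. The links O5-N7, N7-N9 and C2-C8 stay on as bonds of that ring, and the methyl group and the fluorinated phenyl ring end up as its substituents, on C8 and C2. The atoms to follow from here on are O5, N9, C2 and C8.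

Two conventions for these notes. Unless something else is named, an energy here is an electronic energy at B3LYP-D3(BJ)/def2-SVP in the gas phase, and a barrier is counted from the complex of the two partners. Also, the bond orders are of Wiberg's kind, in the IAO basis.

How far apart do O5 and C2 stand, and N9 and C8, at the low end of the stretch? The point at 3% of the stretch of the path in which the bonds change has an electronic energy at B3LYP-D3(BJ)/def2-SVP in the gas phase of 20.5 kcal/mol above the complex of the two partners, with 2.43 Å for O5-C2 (bond order 0.07), 2.36 Å for N9-C8 (0.08).

Where does the transition state lie? The transition state lies at 31% of the stretch of the path in which the bonds change.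

How far have the bond changes come there? Judged by how far the bond changes have come at the transition state, 26% on average (under 40% early, over 60% late), the transition state is early; the per cent of the stretch says where it lies on the way, which is another measure.

And how high is it? For this climb the calculation gives a 29.1 kcal/mol barrier in electronic energy above the complex of the two partners at B3LYP-D3(BJ)/def2-SVP in the gas phase. Beside that stands a 33.1 kcal/mol barrier in electronic energy above the complex of the two partners at ωB97M-V/def2-TZVP//B3LYP-D3(BJ)/def2-SVP in the gas phase.

Along the path the bonds change in one stage.

On the descent, look again at O5-C2 and N9-C8: the point at 73% of the stretch of the path in which the bonds change has an electronic energy at B3LYP-D3(BJ)/def2-SVP in the gas phase of 0.4 kcal/mol above the complex of the two partners, with 1.78 Å for O5-C2 (bond order 0.75), 1.53 Å for N9-C8 (1.00).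

What remains? From the point at 73% of that stretch the energy has 39.5 kcal/mol yet to fall to the minimum at the product end of the path. For the whole step the calculation has a reaction energy in electronic energy between the minima at the two ends of the path at B3LYP-D3(BJ)/def2-SVP in the gas phase that comes to -39.1 kcal/mol.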